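`C1C[C:1](=[CH2:9])[C:7]1=[CH2:8].CCOC[CH:6]=[O:3]>>CCOC[C@@H:6]1[CH2:8][C:7]2=[C:1](CC2)[CH2:9][O:3]1`

`C1C[C:1](=[CH2:9])[C:7]1=[CH2:8].COCC[CH:6]=[O:3]>>COCC[C@H:6]1[CH2:8][C:7]2=[C:1](CC2)[CH2:9][O:3]1`

The two reactions shown share their class: either one, taken from left to right as drawn, is a hetero-Diels-Alder reaction of a diene with a heterodienophile.

The ethoxy member and the methoxymethyl member differ in one group: the side-chain methylene carbon bound to C6 carries an ethoxy group in the ethoxy member and a methoxymethyl group in the methoxymethyl member. On the left-hand side of each reaction stand two molecules. One is a four-membered carbon ring with an exocyclic methylene group on each of two neighbouring ring atoms: C1 is double-bonded to C9, C7 is double-bonded to C8, and C7 and C1 are joined by a single bond. The other is an aldehyde, with a double bond between C6 and O3. On the right-hand side of each reaction stands one molecule, in which a new six-membered ring of O3, C6, C8, C7, C1 and C9 shares C7-C1 with the four-membered ring. In both members C8-C6 forms and C9-O3 forms. No connection between two atoms is gone: C6-O3, C8-C7 and C1-C9 each drop to a single bond, and C7-C1 rises to a double bond. On both sides the changed group stands on the methylene carbon next to C6; it is further off, two bonds from C6, on no atom whose bonds change and next to none.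

Neither the kind of energy nor the medium changes: each number is an electronic reaction energy in the gas phase; either member's reaction energy is a difference between the separate, relaxed molecules of the two sides: right-hand side less left-hand side; at neither level is a structure relaxed again: reactants and products stand as optimised at B3LYP-D3(BJ)/def2-SVP; lower means further towards the negative; at 1.0 kcal/mol or less apart, two reaction energies are too close to call.

The ethoxy member's reaction energy at B3LYP/def2-SVP amounts to -18.2 kcal/mol, the methoxymethyl member's to -14.8 kcal/mol: a difference of 3.4 kcal/mol, and the ethoxy member lies lower.

Taken at B3LYP-D3(BJ)/def2-SVP, the reaction energy is -24.2 kcal/mol in the ethoxy member's case and -20.6 kcal/mol in the methoxymethyl member's: the ethoxy member is lower in reaction energy by 3.6 kcal/mol.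

The methoxymethyl member's reaction energy less the ethoxy member's equals the energy of an exchange on paper, in which the methoxymethyl member's reaction runs forwards and the ethoxy member's backwards.

As the level changes, the ethoxy member's reaction energy shifts by -6.0 kcal/mol, the methoxymethyl member's by -5.8 kcal/mol; the difference between the two changes by 0.2 kcal/mol, from +3.4 kcal/mol to +3.6 kcal/mol.

From 1,358 reactions of this class 1,499 pairs were formed and counted: a pair's difference changes by a median of 0.4 kcal/mol, against 6.8 kcal/mol for a reaction energy alone, both as sizes; in eight pairs out of ten the change is 1.3 kcal/mol or less; for the 1,148 pairs that can be ranked at B3LYP/def2-SVP, the ranking at B3LYP-D3(BJ)/def2-SVP is the same in 1,013, reversed in 6 and too close to call in 129; this pair was itself counted for the class.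

Looking ahead to the next pair of this class, the difference at B3LYP-D3(BJ)/def2-SVP can be put equal to the one at B3LYP/def2-SVP, a rule that is off by 1.3 kcal/mol or less eight times out of ten; the lower member stays the lower in 1,013 of 1,148 pairs that can be ranked; a difference changes by 0.4 kcal/mol in the median, a reaction energy on its own shifts by 6.8 kcal/mol: at least twice as much; the counts compare one setting with the other and give no verdict on either level.

The rule, applied to this pair, misses by 0.2 kcal/mol, within the 1.3 kcal/mol allowed; the ranking is the same both times: the ethoxy member lies lower at B3LYP/def2-SVP and at B3LYP-D3(BJ)/def2-SVP.

How often such an estimate holds was counted on some computed cases of the class; for further cases it may hold less often.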